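`[CH2:3]=[N+:1]=[N-:4].C[C:9]1=[CH:8]C(=O)OC1=O`

The ring in which the bonds change holds five atoms at the saddle point, C3, N1, N4, C9 and C8, and they come from the two molecules of the step `[CH2:3]=[N+:1]=[N-:4].C[C:9]1=[CH:8]C(=O)OC1=O>>C[C@@:9]12C(=O)OC(=O)[C@@H:8]1[CH2:3][N:1]=[N:4]2`. The step drawn here, read from left to right, is a 1,3-dipolar cycloaddition of a diazo compound to an alkene.

What do the drawn structures contribute to that ring? In the diazo compound, the methylene carbon C3 is joined to N1, and N1 is joined to the terminal N4. N1 carries the formal positive charge and N4 the formal negative charge. The other molecule is a five-membered ring with one ring oxygen and two carbonyl groups. Its carbon-carbon double bond runs between C8 and C9. C8 bears a hydrogen and one carbonyl carbon, while C9 bears the methyl group and the other carbonyl carbon.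

Which bonds must change? Two bonds form: C3-C8 joins the methylene carbon to the ring, and N4-C9 joins the terminal nitrogen to the ring. C3-N1 drops to a single bond. C8-C9 drops to a single bond as well.

Where do the energies of this step come from? The saddle point and the minima on both sides were optimised at B3LYP-D3(BJ)/def2-SVP, and every other level is a single point on those geometries. How high is the barrier at each level, and how far does each level stand from the geometry's own? What follows is electronic energy at B3LYP-D3(BJ)/def2-SVP in the gas phase wherever nothing else is named, with each barrier counted from the separated molecules.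

What happens when the basis set is exchanged and the functional stays? Set against B3LYP-D3(BJ)/def2-SVP, B3LYP-D3(BJ)/def2-TZVP//B3LYP-D3(BJ)/def2-SVP raises the barrier, counted from the separated molecules, by 2.5 kcal/mol, both in electronic energy in the gas phase.

What happens with another functional on that same basis set? Set against B3LYP-D3(BJ)/def2-SVP, PBE0-D3(BJ)/def2-TZVP//B3LYP-D3(BJ)/def2-SVP moves the barrier, counted from the separated molecules, by 0.8 kcal/mol, which counts as about the same, both in electronic energy in the gas phase.

What do the two remaining levels do, which share a third functional, one on each basis set? Set against B3LYP-D3(BJ)/def2-SVP, ωB97X-D/def2-SVP//B3LYP-D3(BJ)/def2-SVP raises the barrier, counted from the separated molecules, by 2.8 kcal/mol, both in electronic energy in the gas phase. Set against B3LYP-D3(BJ)/def2-SVP, ωB97X-D/def2-TZVP//B3LYP-D3(BJ)/def2-SVP raises the barrier, counted from the separated molecules, by 5.8 kcal/mol, both in electronic energy in the gas phase.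

Which barriers belong to these shifts? With the saddle point and the minima on both sides kept as optimised at B3LYP-D3(BJ)/def2-SVP, the barrier in electronic energy above the separated molecules in the gas phase comes to 6.7 kcal/mol at B3LYP-D3(BJ)/def2-SVP, 9.2 kcal/mol at B3LYP-D3(BJ)/def2-TZVP, 7.5 kcal/mol at PBE0-D3(BJ)/def2-TZVP, 9.5 kcal/mol at ωB97X-D/def2-SVP and 12.5 kcal/mol at ωB97X-D/def2-TZVP.

What separates the two sides of the step once the saddle point is passed? The calculation opens this series with a reaction energy in electronic energy between the separate, relaxed molecules of the two sides at B3LYP-D3(BJ)/def2-SVP in the gas phase that comes to -28.1 kcal/mol. Next stands a reaction energy in electronic energy between the separate, relaxed molecules of the two sides at B3LYP-D3(BJ)/def2-TZVP//B3LYP-D3(BJ)/def2-SVP in the gas phase that comes to -23.7 kcal/mol. Then comes a reaction energy in electronic energy between the separate, relaxed molecules of the two sides at PBE0-D3(BJ)/def2-TZVP//B3LYP-D3(BJ)/def2-SVP in the gas phase that comes to -33.2 kcal/mol. After that stands a reaction energy in electronic energy between the separate, relaxed molecules of the two sides at ωB97X-D/def2-SVP//B3LYP-D3(BJ)/def2-SVP in the gas phase that comes to -35.3 kcal/mol. The series closes with a reaction energy in electronic energy between the separate, relaxed molecules of the two sides at ωB97X-D/def2-TZVP//B3LYP-D3(BJ)/def2-SVP in the gas phase that comes to -30.8 kcal/mol.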